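The question: how high is the barrier of this step, and how does the number depend on the kind of energy and on the starting point of the count?

In `C[C:6](C)=[S+:1][O-:7]`, C6 carries two methyl groups and is joined to S1, which bears the formal positive charge, and O7 on S1 bears the formal negative charge. In `C[C:8]#[C:4]c1ccc(F)cc1`, C8 carries a methyl group and C4 a para-fluorophenyl group. The product is `C[C:6]1(C)[S:1][O:7][C:4](c2ccc(F)cc2)=[C:8]1C`. Two bonds form, C6-C8 and O7-C4, and the new ring holds C6, S1, O7, C4 and C8.

The step drawn here, read from left to right, is a 1,3-dipolar cycloaddition of a sulfine (a thiocarbonyl oxide) to an alkyne.

The forecaster reasoned that the two methyl groups on C6 would oppose the methyl group on C8 as C6-C8 forms. The alkyne was expected to offer no strong withdrawing group to narrow the frontier gap. Bending the linear alkyne should also cost energy, and the sulfine should be only a moderately reactive dipole. For the reaction energy, the forecaster argued that two new bonds and the loss of charge separation should make the step downhill. The weak sulfur-oxygen single bond and some ring tension should temper that gain.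

For the barrier itself, what follows is electronic energy at ωB97M-V/def2-TZVP on geometries from B3LYP-D3(BJ)/def2-SVP in the gas phase wherever nothing else is named, with each barrier counted from the separated molecules. The calculation finds a barrier of 26.0 kcal/mol in electronic energy above the separated molecules at ωB97M-V/def2-TZVP//B3LYP-D3(BJ)/def2-SVP in the gas phase. The blind forecast of 22.0 kcal/mol for the barrier in electronic energy above the separated molecules at ωB97M-V/def2-TZVP//B3LYP-D3(BJ)/def2-SVP in the gas phase lies 4.0 kcal/mol under the calculated value.

The next kind of energy gives a barrier of 27.2 kcal/mol in electronic energy with zero-point energy above the separated molecules at ωB97M-V/def2-TZVP//B3LYP-D3(BJ)/def2-SVP in the gas phase. The enthalpy of activation is the heat content of the saddle point minus that of the reactants, which counts the vibrational and thermal energy of the molecules and the work of pressure and volume beside the electronic energy. On that scale the step shows a barrier of 26.5 kcal/mol in enthalpy above the separated molecules at ωB97M-V/def2-TZVP//B3LYP-D3(BJ)/def2-SVP in the gas phase. Free energy brings a barrier of 40.8 kcal/mol in free energy (harmonic, 1 atm) above the separated molecules at ωB97M-V/def2-TZVP//B3LYP-D3(BJ)/def2-SVP in the gas phase. The treatment of the low modes yields a barrier of 41.4 kcal/mol in free energy (low modes after Grimme, 1 atm) above the separated molecules at ωB97M-V/def2-TZVP//B3LYP-D3(BJ)/def2-SVP in the gas phase. Keeping those low modes, a change of standard state gives a barrier of 39.5 kcal/mol in free energy (low modes after Grimme, 1 M) above the separated molecules at ωB97M-V/def2-TZVP//B3LYP-D3(BJ)/def2-SVP in the gas phase. The harmonic counterpart is a barrier of 38.9 kcal/mol in free energy (harmonic, 1 M) above the separated molecules at ωB97M-V/def2-TZVP//B3LYP-D3(BJ)/def2-SVP in the gas phase.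

The second zero is the complex that the partners form, the minimum at the reactant end of the path. From there the saddle point stands at a barrier of 32.4 kcal/mol in electronic energy above the complex of the two partners at ωB97M-V/def2-TZVP//B3LYP-D3(BJ)/def2-SVP in the gas phase. The free-energy count from that zero comes to a barrier of 35.4 kcal/mol in free energy (harmonic, 1 M) above the complex of the two partners at ωB97M-V/def2-TZVP//B3LYP-D3(BJ)/def2-SVP in the gas phase.

How far apart do the two zeros lie? Counted from the complex of the two partners the barrier in electronic energy at B3LYP-D3(BJ)/def2-SVP in the gas phase is 9.7 kcal/mol higher than counted from the separated molecules. One caution: in a basis of this size each partner borrows the other's basis functions once the two are close, which lowers the complex and the transition state by a few kcal/mol against the separated molecules (basis-set superposition).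

The path ends in the five-membered ring. On the reaction energy, the blind forecast of -45.0 kcal/mol for the reaction energy in electronic energy between the separate, relaxed molecules of the two sides at ωB97M-V/def2-TZVP//B3LYP-D3(BJ)/def2-SVP in the gas phase is exactly the calculated value and counts as a hit. The path itself carries a -38.6 kcal/mol reaction energy in electronic energy between the minima at the two ends of the path at ωB97M-V/def2-TZVP//B3LYP-D3(BJ)/def2-SVP in the gas phase. Its companion value is a -44.8 kcal/mol reaction energy in electronic energy between the minima at the two ends of the path at B3LYP-D3(BJ)/def2-SVP in the gas phase.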